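`F/[CH:7]=[CH:3]/COC/[CH:5]=[CH:1]/[C:4](Cl)=[CH2:6]`

A fluorine atom sits on C7, and C7 is doubly bonded to C3. C3 carries a methylene group joined through an oxygen atom to a second methylene group, and that group stands on C5. C5 is doubly bonded to C1, C1 is singly bonded to C4, and C4 carries a chlorine atom and a double bond to the methylene end C6. The chain through the oxygen atom ties C3 to C5, so all the reacting atoms lie in one molecule. Of the atoms that meet, C7 bears the fluorine atom and C6 bears two hydrogen atoms, while C3 and C5 each bear one hydrogen atom and the chain.

As drawn, the step reads `F/[CH:7]=[CH:3]/COC/[CH:5]=[CH:1]/[C:4](Cl)=[CH2:6]>>F[C@H:7]1[CH2:6][C:4](Cl)=[CH:1][C@@H:5]2COC[C@@H:3]21`. As drawn, from left to right, this step is an intramolecular Diels-Alder reaction. Two bonds form, C6-C7 and C5-C3. The new bond C6-C7 joins the methylene end to the fluorine-bearing carbon, and the new bond C5-C3 joins the two carbons that carry the chain. C4-C1 rises to a double bond, while C6-C4, C1-C5 and C7-C3 each drop to a single bond. The product holds a six-membered ring of carbon atoms fused to a five-membered ring that contains the oxygen atom. At the transition state the ring fusion is cis.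

Throughout, unless something else is named, an energy here is an electronic energy at B3LYP-D3(BJ)/def2-SVP in the gas phase and a barrier is counted from the minimum at the reactant end of the path. Bond orders are Wiberg bond orders in the IAO basis and charges are IAO charges. Where does the transition state lie on the way from the reactant end to the product end? 43% of the stretch of the path in which the bonds change lies before the transition state. Judged by how far the bond changes have come at the transition state, 35% on average (under 40% early, over 60% late), the transition state is early; the per cent of the stretch says where it lies on the way, which is another measure. How high does the transition state stand? The calculation gives a barrier of 21.4 kcal/mol in electronic energy above the minimum at the reactant end of the path at B3LYP-D3(BJ)/def2-SVP in the gas phase. Beside it stands a barrier of 26.4 kcal/mol in electronic energy above the minimum at the reactant end of the path at ωB97M-V/def2-TZVP//B3LYP-D3(BJ)/def2-SVP in the gas phase. Along the path the bonds change in one stage.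

What lengths and bond orders do C6-C7 and C5-C3 have on the way? 50% into the stretch of the path in which the bonds change, the electronic energy at B3LYP-D3(BJ)/def2-SVP in the gas phase stands at 20.5 kcal/mol above the minimum at the reactant end of the path; C6-C7 is 2.12 Å long (bond order 0.48), C5-C3 is 2.22 Å long (0.42). What do the same two bonds, C6-C7 and C5-C3, show at a point further along? 97% into that stretch the energy stands at -23.0 kcal/mol; C6-C7 is 1.62 Å long (bond order 0.95), C5-C3 is 1.75 Å long (0.90). From the point at 97% of that stretch the energy has 19.7 kcal/mol yet to fall to the minimum at the product end of the path. This step has a reaction energy that comes to -42.7 kcal/mol in electronic energy between the minima at the two ends of the path at B3LYP-D3(BJ)/def2-SVP in the gas phase.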